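Let me take this atom by atom. The step as drawn is `CC/[CH:9]=[N+:2](/C)[O-:3].FC(F)(F)[CH:7]=[CH2:8]>>CC[C@@H:9]1[N:2](C)[O:3][C@H:7](C(F)(F)F)[CH2:8]1`. C9 carries an ethyl group and one hydrogen, and a double bond joins it to N2. N2 carries a methyl group and a formal positive charge. O3 is bonded to N2 and holds the formal negative charge. In the alkene, C7 carries the trifluoromethyl group and one hydrogen. C8 is the methylene end, with two hydrogens.

As drawn, from left to right, this step is a 1,3-dipolar cycloaddition of a nitrone to an alkene.

Now I count what must change. Two bonds form: C9-C8 and O3-C7. So the carbon with the ethyl group meets the methylene end, and the oxygen meets the carbon with the trifluoromethyl group. C9-N2 drops to a single bond. C8-C7 drops to a single bond. N2 stays bonded to O3 and to C9 in the ring, and C7 stays bonded to C8. The methyl group stays on N2. The product holds a ring of five atoms and is drawn with no formal charges. C9 and C7 are drawn as stereocentres there.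

I fix my terms before any number. Unless the sentence names something else, read every energy as electronic energy at B3LYP-D3(BJ)/def2-SVP in the gas phase and every barrier as measured from the complex of the two partners. Charges are IAO charges and bond orders are Wiberg bond orders in the IAO basis.

I look at the gap between C9 and C8 and the gap between O3 and C7. At 4% of the stretch of the path in which the bonds change, the electronic energy at B3LYP-D3(BJ)/def2-SVP in the gas phase is 3.9 kcal/mol above the complex of the two partners, with C9-C8 at 2.71 Å (bond order 0.07), O3-C7 at 2.53 Å (0.07).

Where does the transition state lie? The transition state comes at 49% of the stretch of the path in which the bonds change. This transition state is exo, and its reacting atoms form a ring of five.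

How high does it stand? The calculation gives an 11.7 kcal/mol barrier in electronic energy above the complex of the two partners at B3LYP-D3(BJ)/def2-SVP in the gas phase. Beside it stands a 15.2 kcal/mol barrier in electronic energy above the complex of the two partners at ωB97M-V/def2-TZVP//B3LYP-D3(BJ)/def2-SVP in the gas phase.

How far have the bond changes come there? Judged by how far the bond changes have come at the transition state, 37% on average (under 40% early, over 60% late), the transition state is early; the per cent of the stretch says where it lies on the way, which is another measure. The path runs in one stage.

I go back to C9-C8 and O3-C7 now. At 100% of the stretch of the path in which the bonds change, the electronic energy at B3LYP-D3(BJ)/def2-SVP in the gas phase is 17.4 kcal/mol below the complex of the two partners, with C9-C8 at 1.59 Å (bond order 0.95), O3-C7 at 1.57 Å (0.88). At 100% of that stretch the path is not yet at its end: the energy there lies 8.1 kcal/mol above the minimum at the product end of the path. The whole step has a -25.5 kcal/mol reaction energy in electronic energy between the minima at the two ends of the path at B3LYP-D3(BJ)/def2-SVP in the gas phase.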